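`O=[C:3]1[CH2:5][C@H:2](c2ccoc2)[O:9]1`

Let us start with what is on the board. The lactone ring as drawn has four atoms. C3 carries the carbonyl oxygen, C5 is a methylene, and C2 bears one hydrogen and a furan ring attached through its three position. O9 links C2 back to C3. The whole change is `O=[C:3]1[CH2:5][C@H:2](c2ccoc2)[O:9]1>>O=[C:3]=[CH2:5].c1cc([CH:2]=[O:9])co1`. Two bonds of the ring break, C5-C2 and O9-C3, while C5-C3 rises to a double bond and C2-O9 rises to a double bond. One fragment is ketene, holding C3 and C5, and the other is the furan aldehyde, holding C2 and O9.

What should this cost? The forecaster reasoned that breaking C5-C2 should leave negative charge on C5, spread onto the carbonyl oxygen of C3. It expected positive charge on C2 to be stabilised by the lone pair of O9 and by the furan ring. The forecaster argued that opening the small ring should give energy back and bring the barrier down. For the overall balance, the forecaster reasoned that the two single bonds lost should be stronger than the pi bonds gained, and it thought ketene a high-energy fragment. Conjugation of the new carbonyl with the furan ring was expected to moderate that cost. The forecaster concluded that the step should be uphill in electronic energy.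

One convention before any energy goes on the board: barriers are counted from the reactant at its lowest located minimum; unless something else is named they are given in electronic energy, in the gas phase, at ωB97M-V/def2-TZVP//B3LYP-D3(BJ)/def2-SVP. For the saddle point of this cleavage, the calculation arrives at a barrier in electronic energy above the reactant at its lowest located minimum at ωB97M-V/def2-TZVP//B3LYP-D3(BJ)/def2-SVP in the gas phase that comes to 52.9 kcal/mol. The blind forecast of 44.0 kcal/mol for the barrier in electronic energy above the reactant at its lowest located minimum at ωB97M-V/def2-TZVP//B3LYP-D3(BJ)/def2-SVP in the gas phase was 8.9 kcal/mol too low. The step as a whole carries a 28.0 kcal/mol reaction energy in electronic energy between the separate, relaxed molecules of the two sides at ωB97M-V/def2-TZVP//B3LYP-D3(BJ)/def2-SVP in the gas phase. The blind forecast of 20.0 kcal/mol for the reaction energy in electronic energy between the separate, relaxed molecules of the two sides at ωB97M-V/def2-TZVP//B3LYP-D3(BJ)/def2-SVP in the gas phase was 8.0 kcal/mol too low.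

Now we walk through the kinds of energy for this same saddle point. With zero-point energy included we have a barrier in electronic energy with zero-point energy above the reactant at its lowest located minimum at ωB97M-V/def2-TZVP//B3LYP-D3(BJ)/def2-SVP in the gas phase that comes to 50.2 kcal/mol. Enthalpy is the next stop, at a barrier in enthalpy above the reactant at its lowest located minimum at ωB97M-V/def2-TZVP//B3LYP-D3(BJ)/def2-SVP in the gas phase that comes to 50.5 kcal/mol.

The free energy of activation is the difference in Gibbs free energy between the saddle point and the reactant, the quantity that enters a rate expression. The harmonic treatment yields a barrier in free energy (harmonic, 1 atm) above the reactant at its lowest located minimum at ωB97M-V/def2-TZVP//B3LYP-D3(BJ)/def2-SVP in the gas phase that comes to 50.2 kcal/mol. Going from electronic energy to free energy (harmonic, 1 atm) at B3LYP-D3(BJ)/def2-SVP in the gas phase lowers the barrier, counted from the reactant at its lowest located minimum, by 2.8 kcal/mol. Treating the low modes after Grimme gives a barrier in free energy (low modes after Grimme, 1 atm) above the reactant at its lowest located minimum at ωB97M-V/def2-TZVP//B3LYP-D3(BJ)/def2-SVP in the gas phase that comes to 50.0 kcal/mol.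

The standard state remains. Keeping the low modes after Grimme, we have a barrier in free energy (low modes after Grimme, 1 M) above the reactant at its lowest located minimum at ωB97M-V/def2-TZVP//B3LYP-D3(BJ)/def2-SVP in the gas phase that comes to 50.0 kcal/mol. The harmonic counterpart stands at a barrier in free energy (harmonic, 1 M) above the reactant at its lowest located minimum at ωB97M-V/def2-TZVP//B3LYP-D3(BJ)/def2-SVP in the gas phase that comes to 50.2 kcal/mol.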